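The open chain `C/[CH:1]=[CH:7]/[CH:4]=[C:3]=N` carries a methyl group on C1, and C1 is doubly bonded to C7. C7 is singly bonded to C4, and C4 is doubly bonded to C3. C3 in turn holds a double bond to a terminal nitrogen, so it is the middle atom of a cumulated unit. In the product `[H]/N=[C:3]1/[CH:4]=[CH:7][CH:1]1C` the four labelled carbons make up a ring of four atoms, the nitrogen stays outside the ring on its double bond to C3, and the methyl group sits on a saturated C1.

Which bonds must change to get there? C1-C3 forms. C4-C3 drops to a single bond, C4-C7 rises to a double bond, and C7-C1 drops to a single bond. The carbon-nitrogen double bond is drawn the same on both sides.

What would one say from the structures alone? The forecaster reasoned that this is a four-electron ring closure of pericyclic type with no intermediate, so the bonds should all change in a single stage. It reasoned that C1 has to twist out of the chain to reach C3, and that the product is a small ring with a double bond standing out of it. The forecaster thought that the cumulated unit eases the closure compared with a plain diene, while the methyl group on C1 would push the barrier up somewhat. The forecaster argued that an open conjugated chain is traded for a small ring, so the transition state should be late.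

Before any figure, two conventions need fixing. For energies, the level is B3LYP-D3(BJ)/def2-SVP in the gas phase and the energies are given in electronic energy, unless something else is named; a barrier is counted from the minimum at the reactant end of the path. For the bonds, bond orders are Wiberg bond orders in the IAO basis and charges are IAO charges.

Where do the ends of the chain stand near the start of the bond changes? The thing to look at is the gap between C1 and C3: at 23% of the stretch of the path in which the bonds change the electronic energy at B3LYP-D3(BJ)/def2-SVP in the gas phase is 28.0 kcal/mol above the minimum at the reactant end of the path, with C1-C3 at 2.27 Å (bond order 0.25).

How high is the top? At the saddle point the four reacting atoms form a ring of four atoms, and the path reaches there a barrier in electronic energy above the minimum at the reactant end of the path at B3LYP-D3(BJ)/def2-SVP in the gas phase that comes to 32.6 kcal/mol. The second level, applied to the same geometries, yields a barrier in electronic energy above the minimum at the reactant end of the path at ωB97M-V/def2-TZVP//B3LYP-D3(BJ)/def2-SVP in the gas phase that comes to 32.8 kcal/mol. On the height, the blind forecast of 32.0 kcal/mol for the barrier in electronic energy above the minimum at the reactant end of the path at B3LYP-D3(BJ)/def2-SVP in the gas phase was 0.6 kcal/mol too low, which counts as a hit.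

Where on the stretch is this top found? In the calculation the transition state lies at 43% of the stretch of the path in which the bonds change. As to its position, the blind forecast that the transition state would be late does not hold: judged by how far the bond changes have come, the transition state is central.

What does the new bond look like at the product end of the stretch? Again the pair to watch is C1 and C3: at 98% of the stretch of the path in which the bonds change the electronic energy at B3LYP-D3(BJ)/def2-SVP in the gas phase is 13.5 kcal/mol above the minimum at the reactant end of the path, with C1-C3 at 1.69 Å (bond order 0.89).

Does the path show any pause between these points? The blind forecast that the path would run in one stage holds: along the path the bonds change in one stage.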